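Question: for the addition of the alkyne `C#CCc1ccccc1Cl` to the azomethine imine `C=[N+]1CCC(=O)[N-]1`, which of the two orientations has the lower barrier, and what distinguishes the two transition states?

In `O=C1CC[N+:1](=[CH2:6])[N-:8]1` the methylene carbon C6 is doubly bonded to the ring nitrogen N1, which bears the formal positive charge. N8 is bonded to N1 and to the carbonyl carbon, and it bears the formal negative charge. In `Clc1ccccc1C[C:3]#[CH:4]` the internal alkyne carbon C3 carries the chlorophenylmethyl group, and the terminal carbon C4 carries a hydrogen.

The ends C6 and N8 can meet the alkyne in two ways. On the substituted carbon at carbon path, `O=C1CC[N+:1](=[CH2:6])[N-:8]1.Clc1ccccc1C[C:3]#[CH:4]>>O=C1CC[N:1]2[CH2:6][C:3](Cc3ccccc3Cl)=[CH:4][N:8]12`, the bonds C6-C3 and N8-C4 form. On the substituted carbon at nitrogen path, `O=C1CC[N+:1](=[CH2:6])[N-:8]1.Clc1ccccc1C[C:3]#[CH:4]>>O=C1CC[N:1]2[CH2:6][CH:4]=[C:3](Cc3ccccc3Cl)[N:8]12`, the bonds C6-C4 and N8-C3 form. In each case two bonds form, C6-N1 drops to a single bond and C3-C4 drops from a triple to a double bond.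

The forecaster reasoned that C6 would act as the electron-poor, iminium-like end and N8 as the electron-rich end. It reasoned that the alkyne would donate into the azomethine imine, with the larger lobe of its occupied pi system on the terminal carbon C4. The forecaster expected that the strongest stabilizing contact would therefore join C4 to C6, the bond pattern of the substituted carbon at nitrogen path. The forecaster argued that the chlorophenylmethyl arm would cost less over N8 than over C6. The forecaster judged that an alkyl arm would polarize the alkyne only weakly and that the two barriers should lie close. The forecaster expected that the substituted carbon at nitrogen path would have the lower barrier by a small gap.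

Unless something else is named, an energy here is an electronic energy at ωB97M-V/def2-TZVP on geometries from B3LYP-D3(BJ)/def2-SVP in the gas phase and a barrier is counted from the separated molecules. Taking the order of the two barriers, the blind forecast that the substituted carbon at nitrogen path would have the lower barrier holds: the barrier in electronic energy above the separated molecules at ωB97M-V/def2-TZVP//B3LYP-D3(BJ)/def2-SVP in the gas phase on the substituted carbon at nitrogen path, 6.8 kcal/mol, is lower than that on the substituted carbon at carbon path, 9.9 kcal/mol. The blind forecast of 2.0 kcal/mol for the gap by which the substituted carbon at nitrogen path would lie below the other, both barriers taken in electronic energy above the separated molecules at ωB97M-V/def2-TZVP//B3LYP-D3(BJ)/def2-SVP in the gas phase, came out 1.1 kcal/mol too small, which counts as a hit.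

For the question as posed, the substituted carbon at nitrogen path is favoured over the substituted carbon at carbon path, of the paths computed. In numbers, the barrier in electronic energy above the separated molecules at ωB97M-V/def2-TZVP//B3LYP-D3(BJ)/def2-SVP in the gas phase of the substituted carbon at carbon path lies 3.1 kcal/mol above that of the substituted carbon at nitrogen path.

What distinguishes the two transition states? The forming bonds come next. The bond orders are of Wiberg's kind, in the IAO basis, at B3LYP-D3(BJ)/def2-SVP. On the substituted carbon at carbon path the saddle point has 2.20 Å for C6-C3 and 2.22 Å for N8-C4 at the transition state of the substituted carbon at carbon path. The optimised structure on the substituted carbon at nitrogen path has 2.13 Å for C6-C4 and 2.44 Å for N8-C3 at the transition state of the substituted carbon at nitrogen path.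

How evenly do the two bonds develop on each path? The synchronicity at the transition state of the substituted carbon at nitrogen path, 0.68, is smaller than that at the transition state of the substituted carbon at carbon path, 0.87. Within the path with the substituted carbon at nitrogen, at the transition state of the substituted carbon at nitrogen path, C6-C4 is further along than N8-C3.

How far have the bonds come? The mean share of their change in bond order that the two forming bonds have made at the transition state of the substituted carbon at nitrogen path, 27%, and that at the transition state of the substituted carbon at carbon path, 30%, are about the same. As for the place of the saddle point on the path, the transition state is early in both paths.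

On the product side, the reaction energy in electronic energy between the separate, relaxed molecules of the two sides at ωB97M-V/def2-TZVP//B3LYP-D3(BJ)/def2-SVP in the gas phase on the substituted carbon at nitrogen path, -61.7 kcal/mol, is lower than that on the substituted carbon at carbon path, -58.9 kcal/mol. A second pair of barriers completes the answer: the barrier in electronic energy above the separated molecules at B3LYP-D3(BJ)/def2-SVP in the gas phase on the substituted carbon at nitrogen path, 0.8 kcal/mol, is lower than that on the substituted carbon at carbon path, 4.9 kcal/mol.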